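`O=[C:8]=[C:7](F)F.COC(=O)O[C:6]#[C:5]C(F)(F)F`

You asked: when the group on C6 is swapped, what changes along with the barrier?

Good question, and the drawing is the place to begin. Take one member as the model: `O=[C:8]=[C:7](F)F.COC(=O)O[C:6]#[C:5]C(F)(F)F>>COC(=O)O[C:6]1=[C:5](C(F)(F)F)[C:7](F)(F)[C:8]1=O`. The partner `O=[C:8]=[C:7](F)F` brings C7, which carries two fluorine atoms, and C8, which carries the carbonyl oxygen. The other partner, `COC(=O)O[C:6]#[C:5]C(F)(F)F`, brings the triple bond C6-C5. C5 carries a trifluoromethyl group, and that stays the same in every member, as does the partner with the two fluorine atoms. Two bonds form, C7-C5 and C8-C6, so a ring closes. The product `COC(=O)O[C:6]1=[C:5](C(F)(F)F)[C:7](F)(F)[C:8]1=O` holds a four-membered ring of carbon atoms. The double bond C7-C8 drops to a single bond, and the triple bond C6-C5 drops to a double bond.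

Now read the group on C6 in each member. In the methoxycarbonyloxy member the atom bonded to C6 is an oxygen, and a carbonyl carbon is the next atom out. In the trimethylsilyl member, `C[Si](C)(C)[C:6]#[C:5]C(F)(F)F`, silicon is bonded directly to C6. In the (trimethylsilyl)methyl member, `C[Si](C)(C)C[C:6]#[C:5]C(F)(F)F`, a methylene carbon stands between C6 and that same silicon group. The benzyl member, `FC(F)(F)[C:5]#[C:6]Cc1ccccc1`, also has a methylene carbon on C6, with a phenyl ring behind it. As drawn, then, the members fall into three groups by the atom on C6: oxygen, silicon, and carbon for the methylene pair. Keep those three groups in mind as the numbers arrive.

How high is the barrier in each? The setting, unless another is named: electronic energy, ωB97M-V/def2-TZVP//B3LYP-D3(BJ)/def2-SVP, the gas phase, with a barrier measured from the complex of the two partners. The lowest barrier in electronic energy above the complex of the two partners at ωB97M-V/def2-TZVP//B3LYP-D3(BJ)/def2-SVP in the gas phase in the series is 12.9 kcal/mol, for the trimethylsilyl member. The highest barrier in electronic energy above the complex of the two partners at ωB97M-V/def2-TZVP//B3LYP-D3(BJ)/def2-SVP in the gas phase in the series is 17.0 kcal/mol, for the methoxycarbonyloxy member. For the methylene pair, the calculation arrives at a barrier of 14.7 kcal/mol in electronic energy above the complex of the two partners at ωB97M-V/def2-TZVP//B3LYP-D3(BJ)/def2-SVP in the gas phase for the (trimethylsilyl)methyl member. The other member of that pair shows a barrier of 15.7 kcal/mol in electronic energy above the complex of the two partners at ωB97M-V/def2-TZVP//B3LYP-D3(BJ)/def2-SVP in the gas phase for the benzyl member. The series spans a range of 4.1 kcal/mol between the lowest and the highest value of the barrier in electronic energy above the complex of the two partners at ωB97M-V/def2-TZVP//B3LYP-D3(BJ)/def2-SVP in the gas phase in the series.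

Now the reaction energies. In rising order of the reaction energy in electronic energy between the minima at the two ends of the path at ωB97M-V/def2-TZVP//B3LYP-D3(BJ)/def2-SVP in the gas phase: the methoxycarbonyloxy member, -78.7 kcal/mol; the (trimethylsilyl)methyl member, -70.9 kcal/mol; the benzyl member, -68.5 kcal/mol; the trimethylsilyl member, -63.2 kcal/mol. Does the reaction energy go along with the barrier here? Among the four members, in every pair except the methylene pair, the lower barrier in electronic energy above the complex of the two partners at ωB97M-V/def2-TZVP//B3LYP-D3(BJ)/def2-SVP in the gas phase goes with the higher reaction energy between the minima at the two ends of the path.

Now turn to the transition state itself. Which of the two new bonds has come further there, C7-C5 or C8-C6? Bond orders are Wiberg bond orders in the IAO basis, at B3LYP-D3(BJ)/def2-SVP. At the transition state of the methoxycarbonyloxy member, C7-C5 is less advanced than C8-C6. In numbers, C8-C6 has covered 31% of the way to its product bond order at the transition state of the methoxycarbonyloxy member, and C7-C5 has covered 9% of the way to its product bond order. At the transition state of the trimethylsilyl member, C8-C6 is further along than C7-C5. Here C8-C6 has covered 41% of the way to its product bond order at the transition state of the trimethylsilyl member, and C7-C5 has covered 11% of the way to its product bond order. For the methylene pair, C8-C6 is further along than C7-C5 at the transition state of the (trimethylsilyl)methyl member, and C8-C6 is further along than C7-C5 at the transition state of the benzyl member.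

How far have the two bonds come on the whole? On average the two forming bonds stand at 20% of their change in bond order at the transition state of the methoxycarbonyloxy member, and on average the two forming bonds stand at 23% of their change in bond order at the transition state of the benzyl member. On average the two forming bonds stand at 25% of their change in bond order at the transition state of the (trimethylsilyl)methyl member, and on average the two forming bonds stand at 26% of their change in bond order at the transition state of the trimethylsilyl member. The transition state is early in all four members.

How evenly do the two bonds change in each member? The saddle points carry a synchronicity of 0.45 at the transition state of the methoxycarbonyloxy member and a synchronicity of 0.45 at the transition state of the (trimethylsilyl)methyl member. The remaining two carry a synchronicity of 0.44 at the transition state of the trimethylsilyl member and a synchronicity of 0.43 at the transition state of the benzyl member.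

Now the distance C8-C6. The optimised structures have C8-C6 at 2.01 Å at the transition state of the methoxycarbonyloxy member and C8-C6 at 1.88 Å at the transition state of the trimethylsilyl member. The methylene pair has C8-C6 at 1.90 Å at the transition state of the (trimethylsilyl)methyl member and C8-C6 at 1.92 Å at the transition state of the benzyl member. Does the C8-C6 distance go along with the barrier here?

Among the four members, in every pair that differs in both, the lower barrier in electronic energy above the complex of the two partners at ωB97M-V/def2-TZVP//B3LYP-D3(BJ)/def2-SVP in the gas phase goes with the shorter C8-C6 distance at the transition state; in one further pair the barrier differs though that distance does not.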